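`c1cc(ccc1-n1c2c(cccc2)nc1S[C@@H](C)[C:4](=[O:5])[NH:3][c:1]1c(Cl)cc(c(n1)C)Cl)OC`

A: Rings first. A benzimidazole carries a methoxyphenyl group on a ring nitrogen, and the ring carbon between its nitrogens holds a sulfur. That sulfur leads to a saturated carbon bearing a methyl group, then to the carbonyl carbon C4, then to N3 and a pyridine ring, which holds a methyl group and a pair of chlorines. That is `c1cc(ccc1-n1c2c(cccc2)nc1S[C@@H](C)[C:4](=[O:5])[NH:3][c:1]1c(Cl)cc(c(n1)C)Cl)OC`, molecule A.

B: Mine is `[NH:6]([c:8]1ccc(N2C(=O)c3c(cccc3)C2=O)cc1OC)[C:10]([c:9]1[o:11]ccc1C)=[O:12]`, molecule B. A phthalimide nitrogen sits on a benzene ring, opposite C8, and a methoxy group stands beside C8. C8 holds N6, and C10 joins N6 to C9 of a furan ring.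

A: At the moving part, both have a carbonyl carbon bonded to a nitrogen that carries a hydrogen and an aromatic ring carbon. The step, each time, is a turn about the carbon-nitrogen bond in an N-aryl amide.

B: The neighbours differ. C4 bears the saturated carbon, whereas C10 bears the ring carbon C9, flanked by O11 and a methyl-bearing carbon. C1 lies between the pyridine nitrogen and a chlorine-bearing carbon, whereas C8 lies beside the methoxy-bearing carbon.

A: What produced the geometries?

B: The source of both geometries and energies is OrbMol v2, a neural network potential.

A: How does molecule A turn?

B: At the outset H3 of molecule A stands on the side of O5, and at the finish C1 does. At the top C4-N3 of molecule A comes to 1.44 Å; it is 1.39 Å at the outset and 1.38 Å at the finish. A turn about N3-C1 of molecule A comes with the motion.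

A: What was that model trained on?

B: The potential approximates ωB97M-V with def2-TZVPD.

A: And the energies?

B: The scale is gas-phase electronic energy, from the first minimum. The climb gives a barrier of 9.7 kcal/mol for molecule A. One starting conformer of each molecule was followed. The end minus the start of molecule A comes to 0.8 kcal/mol, and the two count as level.

A: Now the furan amide. How does it turn?

B: The side of O12 of molecule B is held by C8 at the outset and by H6 at the finish. The torsion O12-C10-N6-H6 of molecule B is about 180° at the outset, 69° at the top and about 15° at the finish. At the outset the torsion O12-C10-N6-C8 of molecule B is about 0°, at the top -63°, at the finish about -160°. C10-N6 of molecule B moves from 1.36 Å through 1.44 Å at the top to 1.37 Å. The sum of the three bond angles at N6 of molecule B reads about 340° at the top, against 360° at the outset and 360° at the finish. At the top both groups on N6 of molecule B lean toward O12, one on each face of the carbonyl plane.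

A: What happens around the axis?

B: At the outset C10-O12 of molecule B is 1.22 Å, at the top 1.21 Å, at the finish 1.22 Å. The contact H6···O11 of molecule B is 2.2 Å at the outset, 3.3 Å at the top and 3.8 Å at the finish. At the top the tilt about C10-C9, counted from flat, of molecule B comes to about 0°; it is about 0° at the outset and about 30° at the finish.

A: And its energies?

B: The turn needs a barrier of 17.1 kcal/mol for molecule B, with 10.7 kcal/mol for the reverse step of molecule B. The end of molecule B lies 6.4 kcal/mol above the start.

A: One transition state was computed for each molecule, and more may exist.

B: Set the barriers side by side. Molecule B has the higher barrier, 7.4 kcal/mol above that of molecule A.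

A: Keep both whole drawings in view. These molecules differ in more than the groups beside the axis.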